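`C/[C:3]([N:4]=[N+:2]=[N-:6])=[N:1]\c1ccc(-c2cccc(Cl)c2)cc1`

Read the reactant outward from the reacting carbon: C3 carries a methyl group, an azide attached through N4, and a double bond to N1, while N1 carries a para-substituted phenyl ring whose opposite position holds a second phenyl ring with a chlorine meta to the link. As drawn, the step is `C/[C:3]([N:4]=[N+:2]=[N-:6])=[N:1]\c1ccc(-c2cccc(Cl)c2)cc1>>C[c:3]1[n:4][n:2][n:6][n:1]1-c1ccc(-c2cccc(Cl)c2)cc1`. The azide chain runs N4, N2, N6: N4 is joined to C3, N2 in the middle bears the formal plus charge, and N6 at the end bears the formal minus charge. N6 has no substituent on it. The aryl group on N1 stands on the same side of the N1-C3 double bond as the methyl group, which puts the azide across from the aryl group, on the side of N1 that carries no substituent. Now count along the chain: N1, C3, N4, N2, N6. That makes five atoms, so joining the two ends closes a five-membered ring. The new bond is N1-N6. It is the only bond that forms, no bond breaks, and no atom enters or leaves. The product is a tetrazole, a ring of one carbon and four nitrogens, with the methyl group still on C3 and the aryl group still on N1. The chlorine-bearing ring is joined to N1 only through the other phenyl ring, and no bond of either phenyl ring changes in this step. The formal charges of the azide are gone from the drawn product, where every ring atom is neutral. How high is the barrier to this ring closure?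

No structure was relaxed in a solvent: each number there rests on single points at the gas-phase geometries and is set against the gas phase; energies are electronic, at B3LYP-D3(BJ)/def2-SVP, the barrier counted from the minimum at the reactant end of the path; 0.5 kcal/mol or less counts as about the same. For this ring closure the calculation finds a barrier of 14.2 kcal/mol in the gas phase. In acetonitrile the conductor-like model lowers the barrier by 0.6 kcal/mol and SMD lowers it by 1.3 kcal/mol. In toluene the conductor-like model lowers the barrier by 0.3 kcal/mol and SMD lowers it by 1.0 kcal/mol: the first counts as about the same as in the gas phase. Between the two solvents in the conductor-like model the barrier differs by 0.3 kcal/mol, which counts as about the same. The charges are IAO charges. The labelled atoms are the imine nitrogen N1, the carbon C3 and the azide nitrogens N4, N2 and N6; at them N1-N6 forms, C3-N4 gains double-bond character and N1-C3 and N2-N4 each drop to a single bond. Signs aside, the labelled atoms bear 0.26 e less charge at the transition state than at the reactant end of the path. Take 100 steps computed alike whose labelled atoms bear over 0.10 e less charge, signs aside, at the transition state: acetonitrile in the conductor-like model lowers the barrier in 31 of them, leaves it about the same in 35 and raises it in 34; this step is among the 31 with the lower barrier; in SMD acetonitrile lowers this step's barrier.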